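`[H]/[N:8]=[CH:9]/C[CH:3](O)[CH2:7][NH2:2]`

The ring of atoms in which the bonds change has six members at the saddle point, C3, C7, N2, H2, N8 and C9, and the step is `[H]/[N:8]=[CH:9]/C[CH:3](O)[CH2:7][NH2:2]>>O[CH:3]1C[CH:9]1[NH2:8].[NH:2]=[CH2:7]`. A carbon-carbon bond forms, a hydrogen-nitrogen bond forms, a carbon-carbon bond breaks, a hydrogen-nitrogen bond breaks, a carbon-nitrogen single bond becomes a double bond and a carbon-nitrogen double bond becomes a single bond: this step and the other members of its class, steps that start from one molecule, taken from two public data sets and computed anew, share this pattern of bonds. Of a structure only the changing bonds, and which of them have an atom in common, decide on membership; 10 non-hydrogen atoms is the largest member's size. The one reactant, `[H]/[N:8]=[CH:9]/C[CH:3](O)[CH2:7][NH2:2]`, is an open chain of four carbons with a nitrogen at each end. At one end stands an imine: C9 carries one hydrogen and a double bond to N8, and N8 carries one hydrogen of its own. At the other end stands a primary amine: N2 carries two hydrogens, H2 among them, and sits on the methylene carbon C7. C3 lies between C7 and an unlabelled methylene that joins it to C9, and it bears a hydroxyl group and one hydrogen. At C3, C3-C7 breaks and C3-C9 forms. At the nitrogens, N2-H2 breaks and N8-H2 forms. C7-N2 rises to a double bond, and C9-N8 drops to a single bond. The products are two molecules. New in `[NH2:8][CH:9]1C[CH:3]1O` is a three-membered carbon ring of C3, C9 and the unlabelled methylene, with the hydroxyl group on C3 and an amino group, N8 bearing the former H2, on C9. The other product, `[CH2:7]=[NH:2]`, is methanimine, with C7 bearing two hydrogens and N2 bearing one. Measured from the minimum at the reactant end of the path, the two barriers share one level, B3LYP-D3(BJ)/def2-SVP, which also gave geometries and harmonic frequencies; the gas counts as ideal, 1 atm, 298.15 K; in this class one molecule passes through the saddle point. To the electronic barrier are added the changes in zero-point energy and thermal enthalpy and the entropy term, which is minus the temperature times the change in entropy. In free energy the barrier of this step reads 69.3 kcal/mol, in electronic energy 73.4 kcal/mol: they differ by the correction, -4.1 kcal/mol. Over 39 counted steps of the class: a median correction of -3.1 kcal/mol, -4.5 kcal/mol to -2.0 kcal/mol for four in five; this step's correction lies inside that range. Taking 3.1 kcal/mol off the electronic barrier of each of these steps gave the one in free energy to within 1.4 kcal/mol in at least four cases in five: the margin to keep. For this step the median correction gives 70.3 kcal/mol, the computed barrier 69.3 kcal/mol: a gap of 1.0 kcal/mol, inside the margin. With the geometries unchanged, a better level, ωB97M-V/def2-TZVP, gives this step an electronic barrier of 82.3 kcal/mol.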